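`CC[N+:1](=[CH2:6])[O-:3].c1coc(C[C:7]#[CH:4])n1>>CC[N:1]1[CH2:6][CH:4]=[C:7](Cc2ncco2)[O:3]1`

`CC[N+:1](=[CH2:6])[O-:3].COCC[C:7]#[CH:4]>>CC[N:1]1[CH2:6][CH:4]=[C:7](CCOC)[O:3]1`

Taken from left to right as drawn, the one reaction is a 1,3-dipolar cycloaddition of a nitrone to an alkyne and so is the other.

One change separates the two drawings: the oxazol-2-yl member carries an oxazol-2-yl ring where the methoxymethyl member carries a methoxymethyl group. The reacting atoms have the same labels in both, and one account covers them. On the left-hand side of each reaction stand two separate molecules: the nitrone, with N1 doubly bonded to C6 and singly bonded to O3, and the alkyne, with terminal C4 triply bonded to C7. On the right-hand side stands one molecule, with a five-membered ring running N1, C6, C4, C7, O3. Two bonds are new there: C6-C4 and O3-C7. C6-N1 drops to a single bond. C4-C7 is triple on the left-hand side and double on the right-hand side. The formal positive charge on N1 and the formal negative charge on O3 are gone on the right-hand side. Now the changed group. On both sides it stands on a methylene carbon bonded to C7, one atom away from an atom whose bonds change. C7 is the internal alkyne carbon on the left-hand side and a ring carbon bonded to O3 on the right-hand side.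

Neither the kind of energy nor the level changes: each number is an electronic reaction energy at B3LYP-D3(BJ)/def2-SVP; lower means more negative or less positive, and a lower member is named only where the two differ by more than 1.0 kcal/mol; both reaction energies are defined alike: the difference between the separate, relaxed molecules of the two sides, with the left-hand side subtracted; in the solvent model no structure is relaxed again: reactants and products stand as optimised in the gas phase.

In the gas phase the reaction energy of the oxazol-2-yl member is -53.1 kcal/mol and that of the methoxymethyl member -50.8 kcal/mol; the two differ by 2.3 kcal/mol, with the oxazol-2-yl member the lower.

In a conductor-like polarizable continuum model of acetonitrile, -47.8 kcal/mol is computed as the reaction energy of the oxazol-2-yl member, -46.5 kcal/mol as that of the methoxymethyl member; the difference comes to 1.3 kcal/mol, and the lower value belongs to the oxazol-2-yl member.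

The difference, the methoxymethyl member's reaction energy less the oxazol-2-yl member's, is what a formal exchange would cost or give: the methoxymethyl member's reaction forwards together with the oxazol-2-yl member's backwards.

Putting the conductor-like model of acetonitrile in place of the gas phase shifts the oxazol-2-yl member's reaction energy by +5.3 kcal/mol and the methoxymethyl member's by +4.3 kcal/mol; the difference reads +2.3 kcal/mol in the gas phase and +1.3 kcal/mol in the conductor-like model of acetonitrile and so changes by 1.0 kcal/mol.

The count for this class covers 301 pairs built from 307 reactions: signs aside, the median is 5.4 kcal/mol for a reaction energy's shift and 0.4 kcal/mol for a difference's change, and 1.0 kcal/mol bounds the change in eight pairs out of ten; ranking is possible in the gas phase for 193 pairs: in the conductor-like model of acetonitrile the ranking comes out the same in 174, opposite in none, too close to call in 19; this pair was itself counted.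

For one more pair from the class, the difference in the gas phase serves as the estimate in the conductor-like model of acetonitrile, to within 1.0 kcal/mol eight times out of ten; in 174 of the 193 ranked pairs the lower member stays the same; the 0.4 kcal/mol of a difference compares with 5.4 kcal/mol for a reaction energy on its own: at least double; the 1.0 kcal/mol reflects how the differences scatter, not how accurate the continuum model is.

This pair's own difference changes by 1.0 kcal/mol between the two settings, within the rule's 1.0 kcal/mol; the ranking is the same both times: the oxazol-2-yl member lies lower in the gas phase and in the conductor-like model of acetonitrile.

How often such an estimate holds was counted on some computed cases of the class; for further cases it may hold less often.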